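`[CH:2]#[N+:1][O-:3].CC(C)N(C)[C:4]#[N:5]>>CC(C)N(C)[c:4]1[o:3][n:1][cH:2][n:5]1`

`Br[C:2]#[N+:1][O-:3].CC(C)N(C)[C:4]#[N:5]>>CC(C)N(C)[c:4]1[o:3][n:1][c:2](Br)[n:5]1`

The two reactions drawn here belong to one class: read from left to right, each is a 1,3-dipolar cycloaddition of a nitrile oxide to a cyano group.

Same in both: the partner `CC(C)N(C)[C:4]#[N:5]`. Its amine nitrogen carries a methyl group, an isopropyl group and the cyano group, with C4 as the cyano carbon and N5 as the cyano nitrogen, joined by a triple bond. The nitrile oxide skeleton is shared too: C2 is triple-bonded to N1, and N1 is bonded to O3, with a formal plus charge on N1 and a formal minus charge on O3. Bond changes, told once for both members: C2-N5 forms, O3-C4 forms, and no bond is drawn as breaking. C2-N1 and N5-C4 are drawn as triple bonds on the left and as ring bonds on the right.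

The one change sits on C2: the hydrogen member starts from `[CH:2]#[N+:1][O-:3]` with a hydrogen there, the bromo member from `Br[C:2]#[N+:1][O-:3]` with a bromine there. C2 is itself an atom that gains a bond: the changed group stands directly on a reacting atom.

The hydrogen member gives `CC(C)N(C)[c:4]1[n:5][cH:2][n:1][o:3]1`, the bromo member `CC(C)N(C)[c:4]1[n:5][c:2](Br)[n:1][o:3]1`. Each product has a five-membered ring running O3, N1, C2, N5, C4, with the amine nitrogen on C4.

Two barriers that lie 1.0 kcal/mol or less apart count as too close to call; the two barriers have the same kind of zero: the separated molecules; the numbers compared are electronic energies in the gas phase; no structure is optimised anew for either level: the geometries are those of B3LYP-D3(BJ)/def2-SVP.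

At B3LYP/def2-SVP the barrier is 14.4 kcal/mol for the hydrogen member and 12.1 kcal/mol for the bromo member: the two lie 2.3 kcal/mol apart, and the bromo member has the lower barrier.

At B3LYP-D3(BJ)/def2-SVP one finds a barrier of 10.4 kcal/mol for the hydrogen member and of 7.0 kcal/mol for the bromo member: the two lie 3.4 kcal/mol apart, and the bromo member has the lower barrier.

The barriers move by -4.0 kcal/mol for the hydrogen member and by -5.1 kcal/mol for the bromo member between B3LYP/def2-SVP and B3LYP-D3(BJ)/def2-SVP; taken as the bromo member's barrier less the hydrogen member's, the gap is -2.3 kcal/mol at B3LYP/def2-SVP and -3.4 kcal/mol at B3LYP-D3(BJ)/def2-SVP, a move of 1.1 kcal/mol.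

For the 60 pairs counted in this class, which 45 reactions make up, the sizes of the moves have these medians: 4.8 kcal/mol for a barrier, 0.5 kcal/mol for a gap; for eight of ten gaps the move is 0.8 kcal/mol or less; among the 44 pairs with a called gap at B3LYP/def2-SVP the order is the same at B3LYP-D3(BJ)/def2-SVP for 41, the other way round for none and too close to call for 3; this pair is among those counted.

When a further pair of the class is taken up, what the gap is at B3LYP/def2-SVP serves as the estimate at B3LYP-D3(BJ)/def2-SVP, and eight of ten stay within 0.8 kcal/mol of that; the barriers themselves move at least twice as far: 4.8 kcal/mol in the median against 0.5 kcal/mol; these numbers leave aside how near either level comes to the truth.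

Worked on this pair: a move of 1.1 kcal/mol, beyond the allowance of 0.8 kcal/mol; and the order stands: the lower barrier is the bromo member's at B3LYP/def2-SVP and at B3LYP-D3(BJ)/def2-SVP.

How often such an estimate holds was counted on some computed cases of the class; for further cases it may hold less often.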